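Which bonds change in `COC(=O)[C:8]1=[C:1](OC(C)=O)[N:6](C)[C:7](=[O:2])[C:10]1=[O:5]>>COC(=O)[C:8](/[C:1](OC(C)=O)=[N:6]/C)=[C:10]=[O:5].[C-:7]#[O+:2]`, and what do two kinds of calculation give for the barrier of this step and for a next step of its class? As drawn, N6 carries a methyl group and is bonded to C1 and C7; C1 carries an acetoxy group through its oxygen; C8 carries a methyl ester group; C7 and C10 are carbonyl carbons, with O2 on C7 and O5 on C10. As drawn, from left to right, this step is a loss of carbon monoxide from a pyrrole-2,3-dione to an imidoylketene.

The reactant `COC(=O)[C:8]1=[C:1](OC(C)=O)[N:6](C)[C:7](=[O:2])[C:10]1=[O:5]` is a five-membered ring of C8, C1, N6, C7 and C10, with a double bond between C8 and C1 and with the two carbonyl carbons bonded to each other. C7 stands between N6 and C10, so two single bonds hold it and its oxygen O2 in the ring. Both of these bonds are lost in this step: N6-C7 breaks and C7-C10 breaks. The ring is thereby opened, and C7 departs with O2 as carbon monoxide, `[C-:7]#[O+:2]`, in which C7-O2 rises to a triple bond.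

The remaining atoms form the open chain `C/[N:6]=[C:1](\OC(C)=O)[C:8](=[C:10]=[O:5])C(=O)OC`. In this chain, N6-C1 rises to a double bond, C8-C1 drops to a single bond, and C10-C8 rises to a double bond. N6 now bears its methyl group and C1. C1 bears the acetoxy group, N6 and C8. C8 bears the methyl ester group, C1 and C10, and C10 bears C8 and O5 as the ketene end of the chain.

Geometries from B3LYP-D3(BJ)/def2-SVP; on them electronic energies in the gas phase, barriers from the reactant at its lowest located minimum. -0.6 kcal/mol: by so much this step's barrier moves from B3LYP/def2-SVP, 43.0 kcal/mol, to B3LYP-D3(BJ)/def2-SVP, 42.4 kcal/mol. Of its class 125 steps are computed alike: for them that move has a median of -0.6 kcal/mol, and eight of ten lie between -1.1 kcal/mol and -0.2 kcal/mol: this step lies inside that span. In eight of ten or more of these steps the class's median, added to the barrier at B3LYP/def2-SVP, gave the barrier at B3LYP-D3(BJ)/def2-SVP to within 0.5 kcal/mol: on a next step of the class computed alike allow for that much. For this step too the sum came within the allowance: 42.4 kcal/mol, 0.0 kcal/mol from its barrier at B3LYP-D3(BJ)/def2-SVP; with nothing added the two barriers lie 0.6 kcal/mol apart; this step is one of the 125 steps counted.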